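`CCOC(=O)/[CH:4]=[CH:9]/[O:2][CH2:8][C:6]#[CH:3]>>CCOC(=O)[C@H:4]([CH:3]=[C:6]=[CH2:8])[CH:9]=[O:2]`

`CC(C)(C)/[CH:4]=[CH:9]/[O:2][CH2:8][C:6]#[CH:3]>>CC(C)(C)[C@H:4]([CH:3]=[C:6]=[CH2:8])[CH:9]=[O:2]`

The two reactions drawn here belong to one class: read from left to right, each is a propargyl Claisen-type [3,3]-sigmatropic rearrangement to an allene.

The ethoxycarbonyl member and the tert-butyl member share one reacting chain of six atoms: C3, C6, C8, O2, C9 and C4. Each reactant is a propargyl vinyl ether. The terminal alkyne carbon C3 is triple-bonded to C6, C6 is bonded to the methylene carbon C8, and C8 is bonded to the ether oxygen O2. On its other side, O2 is bonded to C9, the carbon that shares the double bond C4-C9 with C4. In the same step, the new bond C4-C3 forms and O2-C8 breaks. C9-O2 rises to a double bond, and C4-C9 drops to a single bond. C8-C6 rises to a double bond, and C6-C3 drops to a double bond. The one group that is changed sits directly on C4, an atom that gains a bond: it is an ethoxycarbonyl group, attached through its carbonyl carbon, in the ethoxycarbonyl member and a tert-butyl group, attached through its quaternary carbon, in the tert-butyl member. Each product is an aldehyde, with C9 as the carbonyl carbon and O2 as its oxygen. C4 carries one hydrogen, C9, the changed group and the allene C3, C6, C8, which ends in a methylene.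

Both members' barriers are counted from the reactant at its lowest located minimum; no lower barrier is named where the two lie within 1.0 kcal/mol; the geometries come from B3LYP-D3(BJ)/def2-SVP for both kinds of energy, the harmonic frequencies from the same level; every barrier below is computed at B3LYP-D3(BJ)/def2-SVP in the gas phase; a free energy here means 298.15 K and an ideal gas at 1 atm for every molecule.

For the ethoxycarbonyl member the barrier in electronic energy is 30.2 kcal/mol, for the tert-butyl member it is 28.0 kcal/mol: the two lie 2.2 kcal/mol apart, and the tert-butyl member has the lower barrier.

The ethoxycarbonyl member comes to a barrier of 28.4 kcal/mol in free energy, the tert-butyl member to one of 26.9 kcal/mol: the tert-butyl member has the lower one, by 1.5 kcal/mol.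

The ethoxycarbonyl member's barrier moves by -1.8 kcal/mol from electronic energy to free energy, the tert-butyl member's by -1.1 kcal/mol: the gap (the tert-butyl member's barrier less the ethoxycarbonyl member's) goes from -2.2 kcal/mol to -1.5 kcal/mol and so moves by 0.7 kcal/mol.

Over 79 counted pairs, made of 54 reactions of this class, 1.0 kcal/mol is the median size of a barrier's move and 0.5 kcal/mol that of a gap's; eight of ten gaps move by 1.0 kcal/mol or less; 64 of the pairs have a gap that is called in electronic energy: in free energy the order is kept in 62 of these, turned round in none and too close to call in 2; the count holds this pair too.

Where a further pair of the class comes in, the gap in electronic energy stands for the gap in free energy, give or take 1.0 kcal/mol in eight cases of ten; a barrier by itself moves by 1.0 kcal/mol in the median, at least twice as far as a gap (0.5 kcal/mol); these numbers leave aside how near the harmonic treatment comes to the truth.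

This pair's gap moves by 0.7 kcal/mol, within the 1.0 kcal/mol that eight of ten keep; and the order stands: the lower barrier is the tert-butyl member's in electronic energy and in free energy.

How often such an estimate holds was counted on some computed cases of the class; for further cases it may hold less often.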